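`C[C:5]#[N+:8][O-:2].COc1ccc([N:1]=[C:4]=O)cc1`

Let us put the ring on the board: five atoms, C5, N8, O2, C4 and N1, with the methyl member drawn as `C[C:5]#[N+:8][O-:2].COc1ccc([N:1]=[C:4]=O)cc1>>COc1ccc(-[n:1]2[c:5](C)[n:8][o:2][c:4]2=O)cc1`. Two bonds form around this ring, C5-N1 and O2-C4, and the methoxyphenyl group on N1 comes along unchanged. Now we make one change. We swap the methyl group on C5 for a trifluoromethyl group, which gives the partner `[O-:2][N+:8]#[C:5]C(F)(F)F`, and we leave the other molecule, `COc1ccc(N=C=O)cc1`, as it is. The change sits directly on C5, an atom that takes on a new bond.

That gives us three things to ask. What happens to the barrier when this one group changes? How far has each new bond come in each member? Which atoms of the ring carry a different charge at the transition state?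

For the energies on this board, energies are given in electronic energy at ωB97M-V/def2-TZVP//B3LYP-D3(BJ)/def2-SVP in the gas phase and a barrier is counted from the separated molecules, unless something else is named. Now the barrier itself. In the calculation, going from the methyl member to the trifluoromethyl member raises the barrier in electronic energy above the separated molecules at ωB97M-V/def2-TZVP//B3LYP-D3(BJ)/def2-SVP in the gas phase by 2.8 kcal/mol, from 19.6 kcal/mol to 22.4 kcal/mol. We write a second pair of barriers beside it: the barrier in electronic energy above the separated molecules at B3LYP-D3(BJ)/def2-SVP in the gas phase for the methyl member, 18.7 kcal/mol, is lower than that for the trifluoromethyl member, 19.8 kcal/mol.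

Next we draw the two transition states side by side. For the bonds and atoms in them, by bond order is meant the Wiberg bond order in the IAO basis, by charge the IAO charge, at B3LYP-D3(BJ)/def2-SVP. As for the place on the path, the transition state is early in both members. The group we changed stands on C5. The bond to ask about now is C5-N1: how far has it come in each member? The share of its change in bond order that C5-N1 has made at the transition state of the methyl member, 21%, is smaller than that at the transition state of the trifluoromethyl member, 28%. Then we take O2-C4, the other new bond: how far has that one come? The share of its change in bond order that O2-C4 has made at the transition state of the trifluoromethyl member, 18%, is smaller than that at the transition state of the methyl member, 27%.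

Where does each path end? The ring is closed in both products, `COc1ccc(-n2c(C)noc2=O)cc1` and `COc1ccc(-n2c(C(F)(F)F)noc2=O)cc1`. Setting the two sides of each reaction against each other, the reaction energy in electronic energy between the separate, relaxed molecules of the two sides at ωB97M-V/def2-TZVP//B3LYP-D3(BJ)/def2-SVP in the gas phase for the methyl member, -57.1 kcal/mol, is higher than that for the trifluoromethyl member, -58.2 kcal/mol.

Now we go back to the transition states and turn to the charges, beginning with the atom that carries the group. The charge on C5 at the transition state of the trifluoromethyl member, 0.03 e, is more negative than that at the transition state of the methyl member, 0.14 e. The atoms of the other new bond come next: the two members are about the same in the charge on O2 and the charge on C4, all at the transition state. That leaves N1, the atom at the other end of C5-N1. The charge on N1 at the transition state of the trifluoromethyl member, -0.27 e, is more positive than that at the transition state of the methyl member, -0.32 e.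

Does the barrier go along with the charge on N1 in this pair?

In this pair the lower barrier in electronic energy above the separated molecules at ωB97M-V/def2-TZVP//B3LYP-D3(BJ)/def2-SVP in the gas phase goes with the more negative charge on N1 at the transition state.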